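Look at the groups on this reaction as drawn, and take your time over them: `COC(=O)[C@@H]1[C@H](S(C)(=O)=O)[C@:8]2(C)[N:2]=[CH:1][C@H:9]1[N:4]=[N:7]2>>COC(=O)[C@@H]1[C@H](S(C)(=O)=O)[C:8](C)=[N:2][CH:1]=[CH:9]1.[N:4]#[N:7]`. What sits on the reacting atoms? C8 carries a methyl group, and its other neighbours are N2, N7 and a ring carbon bearing a methylsulfonyl group. C9 carries a hydrogen, and its other neighbours are C1, N4 and a ring carbon bearing a methyl ester group. The sulfonyl-bearing carbon and the ester-bearing carbon are bonded to each other, and each of them also has one hydrogen. C1 has a hydrogen as its sole substituent, while N2, N4 and N7 carry no substituent at all.

The step drawn here, read from left to right, is a retro-Diels-Alder loss of dinitrogen from the bicyclic adduct of an azine and an alkene.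

What does the reactant look like, then? You can count the bridges between C8 and C9: there are three, each of two atoms. One bridge is N2 and C1, joined by a double bond. Another is N7 and N4, also joined by a double bond. The third is the pair of carbons with the sulfonyl and ester groups.

Which bonds break? Two of them, C8-N7 and N4-C9, and you can see at once what that does: the N7 and N4 bridge is cut free at both ends. It leaves as dinitrogen, and in that small molecule N4 and N7 are joined by a triple bond.

What happens to the atoms left behind? Follow the remaining bridge from C8 to C9. C8-N2 rises to a double bond, C1-N2 drops to a single bond, and C9-C1 rises to a double bond. Between atoms that were apart, no new bond forms in this step.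

And what do you get? The product has one ring of six atoms: C8, N2, C1, C9 and the two substituted carbons. The methyl group stays on C8, which now belongs to the carbon-nitrogen double bond. The sulfonyl-bearing carbon is bonded to C8, the ester-bearing carbon is bonded to C9, and C1 and C9 each keep one hydrogen on their carbon-carbon double bond. The two substituted carbons keep their groups and their hydrogens throughout.

Counted from the minimum at the reactant end of the path, the energies are electronic, at B3LYP-D3(BJ)/def2-SVP in the gas phase; how far a bond has come is measured by the share made of its change in Wiberg bond order from end to end of the path. This step's barrier is 7.1 kcal/mol and its reaction energy -37.7 kcal/mol. The saddle point in numbers: C8-N7 1.84 Å (bond order 0.54) and N4-C9 1.82 Å (bond order 0.58). On the mean the two breaking bonds have come 39% of their way at the saddle point; the 376 steps of its class computed alike show a median of 39%, eight of ten between 36% and 42%: this step lies inside that span. Of these steps the half with a reaction energy of -35.3 kcal/mol or under has its saddle points at a median of 38%, the other half at 39%: within a point of each other: in this class the two halves do not part; this step is of the more downhill half. Three classes computed alike, in the order of their median reaction energies, each with that median and with the median of how far the bonds have come at its saddle points: this step's class, 376 steps: -35.3 kcal/mol, 39%; a 1,3-dipolar cycloaddition of a nitrone to a nitrile, 68 steps: -16.6 kcal/mol, 40%; a Diels-Alder reaction of an azine with an alkene, 422 steps: -5.7 kcal/mol, 42%. In this step's class the bonds have come within 3 points of the class's median in eight of ten or more of the steps: so much to allow for on a next step of the class. At the more reliable ωB97M-V/def2-TZVP the median reaction energy for the Diels-Alder reaction of an azine with an alkene would be about -12 kcal/mol in place of -5.7 kcal/mol.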